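The forecaster could see the structures, the bonds that change, the level, the medium and what was asked. It could see no number of the calculation. I start from the same place, with the step as drawn: `FC(F)(F)[C@H:6]([CH:9]=[CH2:2])[C@H:7](c1ccccc1)[CH:8]=[CH2:4]>>FC(F)(F)/[CH:6]=[CH:9]/[CH2:2][CH2:4]/[CH:8]=[CH:7]\c1ccccc1`. The step drawn here, read from left to right, is a Cope rearrangement.

I read the drawing atom by atom. C6 carries the trifluoromethyl group and a hydrogen. C7 carries the phenyl group and a hydrogen. C6 and C7 are joined to each other. C9 hangs on C6, and it is double bonded to the methylene end C2. C8 hangs on C7, and it is double bonded to the methylene end C4. That gives me the chain C2, C9, C6, C7, C8, C4.

Now the right side of the arrow. C2-C4 forms. C6-C7 breaks. I commit to the bookkeeping of the double bonds. C2-C9 drops to a single bond. C9-C6 rises to a double bond. C8-C4 drops to a single bond. C7-C8 rises to a double bond. The product has the trifluoromethyl group on one double bond and the phenyl group on the other, with two methylene groups between them. The reacting atoms form a ring of six atoms. What was asked names a boat for that ring.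

Now I follow the forecaster. The forecaster reasoned that a boat would cost extra energy. It reasoned that eclipsing along the fragments and an unfavourable contact between C9 and C8 would be the source of that cost. The forecaster argued that the phenyl group on C7 would stabilise radical or allylic character developing there. It argued that release of the trifluoromethyl group from its vicinal position would help make the step downhill. The two alkenes of the product were expected to help as well, though the forecaster mistakenly took both to be conjugated, when only the phenyl-bearing one is. The forecaster concluded that this driving force would lower the barrier. It judged that the boat penalty would be balanced against the phenyl stabilisation and the driving force. It expected a loose boat with long forming and breaking bonds. It reasoned that the phenyl group would favour an advanced breaking of C6-C7. The forecaster expected C6-C7 to be somewhat longer than C2-C4. It expected the transition state to sit roughly midway between reactant and product.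

I go to the saddle point. It has a single imaginary frequency of 387i cm-1. The path has a single stage.

What does the breaking bond do? It enters with C6-C7 measuring 1.57 Å at the reactant end of the path. Next comes C6-C7 measuring 2.32 Å at the transition state. The forecast of 2.30 Å for C6-C7 came out 0.02 Å too short, which counts as a hit.

Now the forming bond. It is finished with C2-C4 measuring 1.54 Å at the product end of the path. The same bond also shows C2-C4 measuring 2.38 Å at the transition state. The forecast of 2.25 Å for C2-C4 came out 0.13 Å too short, which counts as a hit. But the guess that C6-C7 would be longer than C2-C4 at the transition state does not hold.

I need a measure of bonding now. The bond orders are of Wiberg's kind, in the IAO basis and the charges are IAO charges, at B3LYP-D3(BJ)/def2-SVP. The two bonds in play carry a bond order of 0.30 for C2-C4 at the transition state and a bond order of 0.33 for C6-C7. Around C9 the calculation has a bond order of 1.42 for C9-C6 and a bond order of 1.53 for C2-C9. Around C8 I read a bond order of 1.38 for C7-C8 and a bond order of 1.55 for C8-C4.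

How far along is each bond? C2-C4 has covered 30% of the way to its product bond order. C6-C7 has covered 65% of the way to its product bond order. The two forming and breaking bonds have made 48% of their change in bond order on average. The optimised structure has a synchronicity of 0.63 at the transition state. The blind forecast that the transition state would be central holds: the saddle point is central.

On the sequence, along the path C6-C7 changes before C2-C4. At the transition state, C6-C7 is further along than C2-C4. How does the motion at the saddle point divide? C2-C4 makes up 57% of the stretching of the two forming and breaking bonds in the imaginary mode. C6-C7 makes up 43% of the stretching of the two forming and breaking bonds in the imaginary mode.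

Next I check the carbons atom by atom. At one end of the breaking bond I set C6 with a charge of -0.15 e at the reactant end of the path beside C6 with a charge of -0.19 e at the transition state. At the other I set C7 with a charge of -0.11 e at the reactant end of the path beside C7 with a charge of -0.11 e at the transition state. One methylene end gives C2 with a charge of -0.27 e at the reactant end of the path beside C2 with a charge of -0.26 e at the transition state. The other gives C4 with a charge of -0.29 e at the reactant end of the path beside C4 with a charge of -0.26 e at the transition state.

Only the energies remain. Here the level is B3LYP-D3(BJ)/def2-TZVP//B3LYP-D3(BJ)/def2-SVP in the gas phase, energies are told in electronic energy and a barrier is measured from the minimum at the reactant end of the path, save where something else is named. The whole step comes to a reaction energy of -5.1 kcal/mol in electronic energy between the minima at the two ends of the path at B3LYP-D3(BJ)/def2-TZVP//B3LYP-D3(BJ)/def2-SVP in the gas phase. Now the climb. One set of structures, the saddle point and the minima on both sides as optimised at B3LYP-D3(BJ)/def2-SVP, gives a barrier in electronic energy above the minimum at the reactant end of the path in the gas phase of 35.0 kcal/mol at B3LYP-D3(BJ)/def2-SVP, 34.8 kcal/mol at B3LYP-D3(BJ)/6-31G(d), 43.4 kcal/mol at M06-2X/6-31G(d), 43.7 kcal/mol at ωB97X-D/def2-TZVP and 33.5 kcal/mol at B3LYP-D3(BJ)/def2-TZVP. The blind forecast of 35.0 kcal/mol for the barrier in electronic energy above the minimum at the reactant end of the path at B3LYP-D3(BJ)/def2-TZVP//B3LYP-D3(BJ)/def2-SVP in the gas phase came out 1.5 kcal/mol too high, which counts as a hit.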